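Which bonds change in `C/[C:7](N)=[CH:9]/C[CH:6]=[O:2]>>C[C@:7]1(N)[O:2][C@H:6]2C[C@H:9]21`, and how high is the barrier of this step? The reactant `C/[C:7](N)=[CH:9]/C[CH:6]=[O:2]` is an open-chain enamine and aldehyde: C7 bears a methyl group and an amino group and is double-bonded to C9, which carries one hydrogen and a methylene group, and that methylene group is bonded to the aldehyde carbon C6, which carries one hydrogen and is double-bonded to O2. The class of this step gathers steps that start from one molecule, drawn from a public data set and recomputed alike, in each of which, as here, a carbon-carbon bond forms, a carbon-oxygen bond forms, a carbon-carbon double bond becomes a single bond and a carbon-oxygen double bond becomes a single bond. For the class it counts which bonds change and which of them share an atom, nothing else in the molecule; no member has more than 9 non-hydrogen atoms. C6-C9 forms between the two carbons flanking the methylene group. C7-O2 forms between the amino-bearing carbon and the aldehyde oxygen. C7-C9 drops to a single bond, and C6-O2 drops to a single bond. The product `C[C@:7]1(N)[O:2][C@H:6]2C[C@H:9]21` is bicyclic: the new C6-C9 bond closes a three-membered ring with the methylene carbon, and the new C7-O2 bond closes a four-membered ring of C6, C9, C7 and O2 that shares C6-C9 with it. C7 now carries O2, the amino group, the methyl group and C9. C6 and C9 are the two carbons shared by both rings, each with one hydrogen. The product is drawn with defined configurations at C7, C6 and C9.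

Electronic energies in the gas phase, barriers from the minimum at the reactant end of the path; both levels on geometries from B3LYP-D3(BJ)/def2-SVP. This step's barrier is 56.6 kcal/mol at B3LYP/def2-SVP and 56.4 kcal/mol at B3LYP-D3(BJ)/def2-SVP: it moves by -0.2 kcal/mol. In its class, 118 steps computed alike, the same change comes to -0.4 kcal/mol in the median and to between -0.9 kcal/mol and +0.4 kcal/mol in eight of ten: this step lies inside that span. In the median the class hardly moves, by -0.4 kcal/mol: what matters is the allowance; for a next step computed alike expect the barrier at B3LYP-D3(BJ)/def2-SVP within 0.8 kcal/mol of its barrier at B3LYP/def2-SVP plus the class's median: the sum lay that near in eight of ten or more of the steps counted. Two distances for this step: 0.2 kcal/mol between its barriers at B3LYP/def2-SVP and at B3LYP-D3(BJ)/def2-SVP as they stand, 0.2 kcal/mol once the median is added (56.2 kcal/mol): the latter is within the allowance. This step is one of the 118 steps counted.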